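The step `[CH2:4]=[CH:8]COc1c(c(cc([c:6]1)-c1c(c2c(oc1)cc(O)cc2O)=O)CC=C(C)C)OC>>O(c1c2OC[C@H:8]([CH2:4])[c:6]2c(cc1CC=C(C)C)-c1c(=O)c2c(oc1)cc(O)cc2O)C` carries its unpaired electron on C6, a carbon of the benzene ring. One ring neighbour of C6 bears the dihydroxychromenone group, and the other bears the oxygen of the allyloxy group. That oxygen is bonded to a methylene group, which is bonded to C8, the inner alkene carbon; C4 is the terminal alkene carbon. A methoxy group and a prenyl group sit on two further ring carbons. As drawn, the step is a closure of a five-membered ring by an aryl radical on an allyl group. As drawn, C8-C6 forms and C4-C8 falls to a single bond; no bond breaks. The product carries the unpaired electron on C4, a methylene group attached to the new ring at C8. How far apart are C8 and C6 in the transition structure? How long is C4-C8 in that same structure, set beside its length in the reactant and in the product? The transition state has C8-C6 of length 2.33 Å at the saddle point and C4-C8 measuring 1.34 Å in the transition state. The reactant has C4-C8 measuring 1.32 Å at the path's start. The product has C8-C6 measuring 1.53 Å at the end of the path and C4-C8 measuring 1.48 Å at the product end of the path. What remains is the energy: how high is the barrier for this closure, and how do the two sides of the step compare? As for the energies, the zero is the minimum at the start of the path, in gas-phase electronic energy. Both geometries and energies were taken from OrbMol v2, a neural network potential. The calculation yields a 1.7 kcal/mol barrier for the attack of C6 on C8. The ring closure comes with a reaction energy of -33.9 kcal/mol from the first minimum to the last. The path started from a single initial conformer. The potential aims to copy ωB97M-V with def2-TZVPD.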